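`C[Si](C)(C)C[C:3](/[CH:6]=[CH:5]\[CH:9]=[CH2:8])=[CH2:4]>>C[Si](C)(C)C[C:3]1=[CH:6][CH:5]=[CH:9][CH2:8][CH2:4]1`

`OC[C:3](/[CH:6]=[CH:5]\[CH:9]=[CH2:8])=[CH2:4]>>OC[C:3]1=[CH:6][CH:5]=[CH:9][CH2:8][CH2:4]1`

One class holds both reactions shown: taken from left to right as drawn, either one is a 6 pi electrocyclic ring closure.

The (trimethylsilyl)methyl member and the hydroxymethyl member share one frame of six labelled carbons, C3, C4, C5, C6, C8 and C9, and each has a single open-chain molecule on its left-hand side and a single ring compound on its right-hand side. On the left-hand side these carbons form a chain running from C4 through C3, C6, C5 and C9 to C8, with methylene ends at C4 and C8 and double bonds at C3-C4, C5-C6 and C8-C9. On the right-hand side the two ends are joined: C8-C4 forms, and a six-membered ring closes. C3-C4, C5-C6 and C8-C9 each drops to a single bond, and C6-C3 and C9-C5 each rises to a double bond, leaving two double bonds in the ring. One group distinguishes the two members. In the (trimethylsilyl)methyl member, C3 bears a methylene carbon carrying a trimethylsilyl group; in the hydroxymethyl member, C3 bears a methylene carbon carrying a hydroxyl group. On each side the group stands on C3, itself an atom whose bonds change and the neighbour of C4, one end of the new bond; the left-hand side has it on the chain, the right-hand side on the ring.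

Reactants and products keep their gas-phase structures, and the solvent model is applied to these in a single-point calculation; a difference of 1.0 kcal/mol or less is too close to call; above that, the lower reaction energy is the more negative or less positive one; what is compared throughout is the electronic reaction energy at B3LYP-D3(BJ)/def2-SVP; a reaction energy is, for both members, the difference between the reactant and the product, each at its lowest located minimum, left-hand side subtracted from right-hand side.

In the gas phase the (trimethylsilyl)methyl member shows a reaction energy of -22.1 kcal/mol, the hydroxymethyl member one of -20.1 kcal/mol: the (trimethylsilyl)methyl member is lower in reaction energy by 2.0 kcal/mol.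

In a conductor-like polarizable continuum model of acetonitrile the reaction energy of the (trimethylsilyl)methyl member is -21.7 kcal/mol and that of the hydroxymethyl member -19.8 kcal/mol: the (trimethylsilyl)methyl member is lower in reaction energy by 1.9 kcal/mol.

Subtracting the (trimethylsilyl)methyl member's reaction energy from the hydroxymethyl member's gives the energy of a formal exchange: the hydroxymethyl member's reaction forwards, the (trimethylsilyl)methyl member's backwards.

From the gas phase to the conductor-like model of acetonitrile, +0.4 kcal/mol is the shift of the (trimethylsilyl)methyl member's reaction energy and +0.3 kcal/mol that of the hydroxymethyl member's; the difference between the two changes by 0.1 kcal/mol, from +2.0 kcal/mol to +1.9 kcal/mol.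

For 108 pairs from 88 reactions of the class, this change of medium shifts a reaction energy by 0.4 kcal/mol and the difference within a pair by 0.2 kcal/mol, median sizes; in eight pairs out of ten the difference changes by at most 0.6 kcal/mol; ranking is possible in the gas phase for 81 pairs: in the conductor-like model of acetonitrile the ranking comes out the same in 73, opposite in none, too close to call in 8; this pair was itself counted.

If the pair is a new one of this class, take the difference as it stands in the gas phase and use that value in the conductor-like model of acetonitrile: eight pairs out of ten stay within 0.6 kcal/mol; the lower member stays the lower in 73 of 81 pairs that can be ranked; for a single reaction energy the median shift is 0.4 kcal/mol, two times the difference's 0.2 kcal/mol or more; agreement between the two settings is counted; the accuracy of the continuum model is a separate matter.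

Carried over unchanged, this pair's difference would be off by 0.1 kcal/mol, within the 0.6 kcal/mol allowed; and the (trimethylsilyl)methyl member keeps the lower reaction energy from the gas phase to the conductor-like model of acetonitrile.

How often such an estimate holds was counted on some computed cases of the class; for further cases it may hold less often.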